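Notes to self. Bonds to make in `Clc1cccc([C:1]#[N+:9][O-:5])c1.C[C:8]#[C:6]Br>>C[c:8]1[c:1](-c2cccc(Cl)c2)[n:9][o:5][c:6]1Br`: C1-C8 and O5-C6. Nothing is drawn as breaking. C1 carries the chlorophenyl ring, C8 the methyl group and C6 the bromine. C1-N9 and C8-C6 are drawn as triple bonds on the left and sit in the new five-membered ring on the right.

As drawn, from left to right, this step is a 1,3-dipolar cycloaddition of a nitrile oxide to an alkyne.

At the saddle point the reacting atoms C1, N9, O5, C6 and C8 form a ring of five atoms. The saddle point and the minima on both sides were optimised at B3LYP-D3(BJ)/def2-SVP, and every other level here is a single point on those structures. What I want to pin down: how high is the barrier at each level, what is the reaction energy at each, and how far does each level sit from the geometry's own?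

What follows is electronic energy at B3LYP-D3(BJ)/def2-SVP in the gas phase, with each barrier counted from the separated molecules, wherever nothing else is named.

The climb from the two reactants to the saddle point comes out as a 14.4 kcal/mol barrier at B3LYP-D3(BJ)/def2-SVP in the gas phase, in electronic energy, above the separated molecules. Keeping those structures and changing the basis set, the calculation gives a 12.3 kcal/mol barrier at B3LYP-D3(BJ)/6-31G(d)//B3LYP-D3(BJ)/def2-SVP in the gas phase, in electronic energy, above the separated molecules. The next single point brings a 16.4 kcal/mol barrier at B3LYP-D3(BJ)/def2-TZVP//B3LYP-D3(BJ)/def2-SVP in the gas phase, in electronic energy, above the separated molecules. Then comes a 15.0 kcal/mol barrier at PBE0-D3(BJ)/def2-SVP//B3LYP-D3(BJ)/def2-SVP in the gas phase, in electronic energy, above the separated molecules. Its partner in the series has a 16.6 kcal/mol barrier at PBE0-D3(BJ)/def2-TZVP//B3LYP-D3(BJ)/def2-SVP in the gas phase, in electronic energy, above the separated molecules. The final single point on the saddle point yields a 21.7 kcal/mol barrier at M06-2X/def2-TZVP//B3LYP-D3(BJ)/def2-SVP in the gas phase, in electronic energy, above the separated molecules.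

Now the product side, with `Cc1c(-c2cccc(Cl)c2)noc1Br` as the end point. The step carries a reaction energy of -80.7 kcal/mol at B3LYP-D3(BJ)/def2-SVP in the gas phase, in electronic energy, between the separate, relaxed molecules of the two sides. In the same order of levels, the next entry is a reaction energy of -85.3 kcal/mol at B3LYP-D3(BJ)/6-31G(d)//B3LYP-D3(BJ)/def2-SVP in the gas phase, in electronic energy, between the separate, relaxed molecules of the two sides. After that stands a reaction energy of -75.6 kcal/mol at B3LYP-D3(BJ)/def2-TZVP//B3LYP-D3(BJ)/def2-SVP in the gas phase, in electronic energy, between the separate, relaxed molecules of the two sides. The following single point brings a reaction energy of -87.6 kcal/mol at PBE0-D3(BJ)/def2-SVP//B3LYP-D3(BJ)/def2-SVP in the gas phase, in electronic energy, between the separate, relaxed molecules of the two sides. Then there is a reaction energy of -84.6 kcal/mol at PBE0-D3(BJ)/def2-TZVP//B3LYP-D3(BJ)/def2-SVP in the gas phase, in electronic energy, between the separate, relaxed molecules of the two sides. The series closes with a reaction energy of -79.5 kcal/mol at M06-2X/def2-TZVP//B3LYP-D3(BJ)/def2-SVP in the gas phase, in electronic energy, between the separate, relaxed molecules of the two sides.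

Back to the saddle point: how far does each single point sit from the geometry's own level? Taking the levels in turn, going from B3LYP-D3(BJ)/def2-SVP to B3LYP-D3(BJ)/6-31G(d)//B3LYP-D3(BJ)/def2-SVP, in electronic energy in the gas phase, lowers the barrier, counted from the separated molecules, by 2.1 kcal/mol. Next, going from B3LYP-D3(BJ)/def2-SVP to B3LYP-D3(BJ)/def2-TZVP//B3LYP-D3(BJ)/def2-SVP, in electronic energy in the gas phase, raises the barrier, counted from the separated molecules, by 2.0 kcal/mol. For the following level, going from B3LYP-D3(BJ)/def2-SVP to PBE0-D3(BJ)/def2-SVP//B3LYP-D3(BJ)/def2-SVP, in electronic energy in the gas phase, moves the barrier, counted from the separated molecules, by 0.6 kcal/mol: the two values count as about the same. Then, going from B3LYP-D3(BJ)/def2-SVP to PBE0-D3(BJ)/def2-TZVP//B3LYP-D3(BJ)/def2-SVP, in electronic energy in the gas phase, raises the barrier, counted from the separated molecules, by 2.2 kcal/mol. Finally, going from B3LYP-D3(BJ)/def2-SVP to M06-2X/def2-TZVP//B3LYP-D3(BJ)/def2-SVP, in electronic energy in the gas phase, raises the barrier, counted from the separated molecules, by 7.3 kcal/mol.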